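On seeing `Cc1c[nH:3][c:1](N)[cH:7]1` and `CC1=[C-:7][C@@H:1](N)[NH:3][CH+]1`, the forecaster thought of a hydrogen shift between two neighbouring ring carbons. H7 stands on C7 in the reactant and on C1 in the product. C1 carries the amino group and is joined to the ring nitrogen N3. The C7-H7 bond breaks and the C1-H7 bond forms, and H7, C1 and C7 make up a ring of three atoms at the transition state.

How high should the barrier be? The forecaster reasoned that the ring would pay for the shift, since C1 would become saturated and the amino group could then give nothing to the ring. It reasoned that the drawn product, with a negative C7 and a positive carbon beyond N3, would be costly to reach. The forecaster held that a bridging hydrogen should be poorly bound to both carbons, and that this should add a penalty of its own. The barrier was therefore expected to stand above the energy of the product.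

Where should the transition state lie? The forecaster argued that a step with so costly a product should have a transition state that looks like that product. H7 was expected to stand closer to C1 than to C7, with the forming bond somewhat shorter than the breaking one.

What does the geometry of the saddle point look like? The calculation gives C7-H7 at 1.09 Å at the reactant end of the path and C1-H7 at 1.11 Å at the product end of the path. In between, the saddle point shows C1-H7 at 1.21 Å and C7-H7 at 1.51 Å at the transition state.

How far have the bonds changed there? In what comes next, charges are IAO charges and bond orders are Wiberg bond orders in the IAO basis, at B3LYP-D3(BJ)/def2-SVP. The calculation gives a bond order of 0.62 for C1-H7 at the transition state and a bond order of 0.27 for C7-H7. As a share of the whole change, C1-H7 has made 69% of its change in bond order, and C7-H7 has made 73% of its change in bond order. On the course of the change, along the path the bonds change in one stage.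

What of the ring bonds at C1? The calculation gives a bond order of 1.14 for C1-C7 at the transition state and a bond order of 1.03 for N3-C1.

What does the shift cost? For the energies, the level is M06-2X/def2-TZVP//B3LYP-D3(BJ)/def2-SVP in the gas phase and the energies are given in electronic energy, unless something else is named; a barrier is counted from the minimum at the reactant end of the path. The calculation gives a barrier of 74.5 kcal/mol in electronic energy above the minimum at the reactant end of the path at M06-2X/def2-TZVP//B3LYP-D3(BJ)/def2-SVP in the gas phase. For the step as a whole it gives a reaction energy of 68.7 kcal/mol in electronic energy between the minima at the two ends of the path at M06-2X/def2-TZVP//B3LYP-D3(BJ)/def2-SVP in the gas phase.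

Now the guesses, one at a time. On the barrier: the blind forecast of 75.0 kcal/mol for the barrier in electronic energy above the minimum at the reactant end of the path at M06-2X/def2-TZVP//B3LYP-D3(BJ)/def2-SVP in the gas phase came out 0.5 kcal/mol too high, which counts as a hit. On the place of the saddle point: the blind forecast that the transition state would be late holds: the saddle point is late. On the forming bond: the blind forecast of 1.28 Å for C1-H7 at the transition state came out 0.07 Å too long, which counts as a hit. On the breaking bond: the forecast of 1.35 Å for C7-H7 came out 0.16 Å too short.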